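`O=[C:5]1[CH2:7]/[C:1](=C/c2ccncc2)[O:2]1>>O=[C:5]=[O:2].C(c1ccncc1)=[C:1]=[CH2:7]`

`O=[C:5]1[CH2:7]/[C:1](=C/OC(F)(F)F)[O:2]1>>O=[C:5]=[O:2].FC(F)(F)OC=[C:1]=[CH2:7]`

Read from left to right, both reactions drawn here are of one class: each is a loss of carbon dioxide from a 4-alkylidene beta-lactone to an allene.

What stays the same in the 4-pyridyl member and the trifluoromethoxy member is the ring: four atoms, three carbons and one oxygen. C5 carries the carbonyl oxygen and is joined to the methylene carbon C7 and to the ring oxygen O2. C1 sits between C7 and O2 and carries a carbon-carbon double bond that points out of the ring. The change is also the same in both: C7-C5 breaks and O2-C1 breaks, and the ring comes apart into two molecules. C7-C1 rises to a double bond, and C5-O2 rises to a double bond. C5, O2 and the carbonyl oxygen make up carbon dioxide. C7, C1 and the outer alkene carbon make up the allene, with C7 as its methylene end and C1 as its middle carbon. The one group that is changed stands on that outer alkene carbon, which has no label. In the 4-pyridyl member it is a pyridine ring, joined through the carbon opposite the nitrogen. In the trifluoromethoxy member it is an oxygen bearing a carbon with three fluorines. Either group sits next to C1, which loses its bond to O2, and stays on the allene.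

All barriers here are electronic energies in the gas phase; both levels use one set of geometries, optimised at B3LYP-D3(BJ)/def2-SVP; a gap is called only where it is larger than 1.0 kcal/mol; both members' barriers are counted from the reactant at its lowest located minimum.

At B3LYP-D3(BJ)/def2-SVP the calculation gives 49.3 kcal/mol for the 4-pyridyl member and 54.5 kcal/mol for the trifluoromethoxy member, a gap of 5.2 kcal/mol with the 4-pyridyl member as the lower.

For the 4-pyridyl member the barrier at ωB97M-V/def2-TZVP is 53.6 kcal/mol, for the trifluoromethoxy member it is 58.8 kcal/mol: the 4-pyridyl member has the lower barrier, by 5.2 kcal/mol.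

With the change of level the 4-pyridyl member's barrier moves by +4.3 kcal/mol and the trifluoromethoxy member's by +4.3 kcal/mol; the gap, the trifluoromethoxy member's barrier less the 4-pyridyl member's, stays at +5.2 kcal/mol: unchanged to the tenth.

With 48 pairs of 48 reactions of this class counted, the same change of level moves a barrier by 3.9 kcal/mol in the median and a pair's gap by 0.3 kcal/mol, sizes without sign; eight of ten gaps move by 0.5 kcal/mol or less; of the 35 pairs whose gap is called at B3LYP-D3(BJ)/def2-SVP, the order at ωB97M-V/def2-TZVP is the same in 32, the reverse in none and too close to call in 3; this pair is among those counted.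

Turning to a further pair of the class, the gap at B3LYP-D3(BJ)/def2-SVP stands for the gap at ωB97M-V/def2-TZVP, give or take 0.5 kcal/mol in eight cases of ten; the barriers themselves move at least twice as far: 3.9 kcal/mol in the median against 0.3 kcal/mol; none of these numbers says how accurate either level is.

This pair's own move of the gap, 0.0 kcal/mol, lies within the 0.5 kcal/mol that covers eight cases of ten; the order of the two holds, with the 4-pyridyl member the lower at B3LYP-D3(BJ)/def2-SVP as at ωB97M-V/def2-TZVP.

How often such an estimate holds was counted on some computed cases of the class; for further cases it may hold less often.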